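`C[C:3](C)=[CH2:7].N[NH:2][CH3:6]`

Which bonds have to be made and broken here, among C3, C7, H6, H2, C6 and N2? Take the step as drawn: `C[C:3](C)=[CH2:7].N[NH:2][CH3:6]>>C[CH:3](C)[CH3:7].N[N:2]=[CH2:6]`. The steps of one class all share one pattern of changing bonds between the same elements; in this step two carbon-hydrogen bonds form, a carbon-hydrogen bond breaks, a hydrogen-nitrogen bond breaks, a carbon-nitrogen single bond becomes a double bond and a carbon-carbon double bond becomes a single bond; the members are steps that start from two molecules, taken from a public data set and computed anew. Of a structure only the changing bonds, and which of them have an atom in common, decide on membership; 10 non-hydrogen atoms is the largest member's size.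

What are the two molecules? `[CH2:7]=[C:3](C)C` is isobutene: its double bond joins C3, which carries two methyl groups, to C7, a methylene end with two hydrogens. `[CH3:6][NH:2]N` is methylhydrazine: N2 carries H2 and an amino group and is joined to C6, a methyl carbon, and H6 is one of the three hydrogens on C6.

Which atom takes which hydrogen? C3 takes H6: C3-H6 forms and H6-C6 breaks. C7 takes H2: C7-H2 forms and H2-N2 breaks. And what of the two pairs of heavy atoms? C6-N2 rises to a double bond, and C3-C7 drops to a single bond. You can trace all six atoms named at the start around one closed loop: at the saddle point they form a ring of six atoms.

What is new in the products? You get `C[CH:3](C)[CH3:7]`, isobutane, in which C3 bears the former H6 beside its two methyl groups and C7 is a methyl carbon bearing the former H2. You also get `[CH2:6]=[N:2]N`, the hydrazone of formaldehyde, with its new carbon-nitrogen double bond between C6, now a methylene end, and N2, which bears the amino group.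

Geometries from B3LYP-D3(BJ)/def2-SVP; on them electronic energies in the gas phase, barriers from the separated molecules. Between B3LYP/def2-SVP and B3LYP-D3(BJ)/def2-SVP this step's barrier moves by -6.2 kcal/mol: from 39.0 kcal/mol to 32.8 kcal/mol. The 62 steps of its class computed alike show -5.6 kcal/mol in the median for that change, eight of ten between -6.9 kcal/mol and -4.6 kcal/mol: this step lies inside that span. With the median of the class added, the barrier at B3LYP/def2-SVP met the one at B3LYP-D3(BJ)/def2-SVP within 1.3 kcal/mol in eight of ten or more of the counted steps; the same sum and allowance serve for a next step computed alike. Left as it stands, this step's 39.0 kcal/mol at B3LYP/def2-SVP lies 6.2 kcal/mol from its barrier at B3LYP-D3(BJ)/def2-SVP; adding the median gives 33.4 kcal/mol and leaves 0.6 kcal/mol: within the allowance. This step is one of the 62 steps counted.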